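Which bonds change in the reaction `O=[C:2]=[O:8].C=C[CH:4](C)[NH2:5]>>O=[CH:2][OH:8].[H]/[N:5]=[C:4](/C)C=C`, and what does the barrier of this step say for a next step of its class?

C2-H4 and O8-H5 have to be made, and C4-H4 and N5-H5 have to be broken. This step is classed by the bonds that change in it: a carbon-hydrogen bond forms, a hydrogen-oxygen bond forms, a carbon-hydrogen bond breaks, a hydrogen-nitrogen bond breaks, a carbon-nitrogen single bond becomes a double bond and a carbon-oxygen double bond becomes a single bond; the other members are steps that start from two molecules, taken from a public data set and computed anew, that share this pattern. The sorting looks at the changing bonds and at which of them share an atom, at nothing beyond in the molecules; the members hold up to 9 non-hydrogen atoms.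

One reactant is carbon dioxide: C2 stands between two oxygen atoms, O8 and a second one, with a double bond to each. The other is a primary amine. Its C4 bears H4, a methyl group, a vinyl group and N5, and N5 bears H5 and one further hydrogen. Both H4 and H5 pass from the amine to carbon dioxide: H4 to the carbon C2, H5 to the oxygen O8. C4-N5 rises to a double bond, and C2-O8 drops to a single bond. At the saddle point the reacting atoms C2, H4, C4, N5, H5 and O8 form a ring of six atoms. Two new molecules result: formic acid, with the former H4 on C2 and a hydroxyl group at O8, and an imine, with a methyl group and a vinyl group on C4 and one hydrogen on N5.

Gas phase, electronic energies, barriers from the separated molecules; the geometries come from B3LYP-D3(BJ)/def2-SVP. 47.9 kcal/mol at M06-2X/def2-TZVP, 47.4 kcal/mol at ωB97M-V/def2-TZVP: this step's barrier moves by -0.5 kcal/mol between the two. In its class, 47 steps computed alike, the same change comes to +1.3 kcal/mol in the median and to between +0.7 kcal/mol and +2.2 kcal/mol in eight of ten: this step lies under the lower end of that span. The barrier at ωB97M-V/def2-TZVP of a next step computed alike is estimated by its barrier at M06-2X/def2-TZVP with the class's median added, give or take 0.9 kcal/mol: it held in eight of ten or more of these steps. Taken as it is, this step's barrier at M06-2X/def2-TZVP misses the one at ωB97M-V/def2-TZVP by 0.5 kcal/mol; with the median added it reads 49.2 kcal/mol and misses by 1.8 kcal/mol: outside the allowance; for this one step adding the median widens the miss. This step is one of the 47 steps counted.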